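`Br/[CH:3]=[CH:5]/[CH:7]=[CH2:4].O=C1C=CC(=O)[CH:9]=[C:2]1F`
`Br/[CH:3]=[CH:5]/[CH:7]=[CH2:4].O=C1C=C(F)C(=O)[CH:8]=[CH:10]1`

Let us take this case slowly, and begin with what all eight paths share. The diene is `Br/[CH:3]=[CH:5]/[CH:7]=[CH2:4]`, with bromine on C3 and a plain methylene end at C4. Its partner is the ring `O=C1C=CC(=O)C(F)=C1`, a six-membered ring with two carbonyl groups, two ring double bonds and one fluorine. In every path the reacting atoms form a ring of six atoms at the transition state. Two carbon-carbon bonds form, one from C4 and one from C3. C7-C5 rises to a double bond, while C4-C7, C5-C3 and the reacting double bond of the partner ring each drop to a single bond.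

Where is the fork? You have three choices to make. Which double bond of the ring reacts: the one that bears fluorine, C9-C2, or the one that bears only hydrogen, C8-C10? Which end of that double bond takes C4 and which takes C3? And is the approach endo or exo? Two times two times two gives you eight paths. How far has each new bond come at each saddle point, and how high is each barrier?

Start with the fluorinated double bond, written out as `Br/[CH:3]=[CH:5]/[CH:7]=[CH2:4].O=C1C=CC(=O)[CH:9]=[C:2]1F>>O=C1C=CC(=O)[C@@H:9]2[CH2:4][CH:7]=[CH:5][C@H:3](Br)[C@:2]12F`. In path 7, endo, C4-C9 forms and C3-C2 forms, which puts bromine next to fluorine in the product. Before any word on progress, note that bond orders are Wiberg bond orders in the IAO basis, at B3LYP-D3(BJ)/def2-SVP. The optimised saddle point has lengths of 2.00 Å for C4-C9 and 2.52 Å for C3-C2 at the transition state of path 7. On progress, C4-C9 has made 48% of its change in bond order, and C3-C2 has made 21% of its change in bond order. In short, C4-C9 is further along than C3-C2 at the transition state of path 7.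

Now the double bond without fluorine. Path 3, endo, and path 4, exo, both join C4 to C8 and C3 to C10. You find lengths of 2.13 Å for C4-C8 and 2.33 Å for C3-C10 at the transition state of path 3, and then lengths of 2.16 Å for C4-C8 and 2.34 Å for C3-C10 at the transition state of path 4. Turn the diene round and you get path 2, exo, and path 1, endo, where C4-C10 forms and C3-C8 forms. The exo structure shows lengths of 2.11 Å for C4-C10 and 2.40 Å for C3-C8 at the transition state of path 2. For the endo one, C3-C8 at the transition state of path 1, 2.41 Å, is longer than C4-C10, 2.06 Å, and C4-C10 is further along than C3-C8 at the transition state of path 1.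

Back to the fluorinated double bond for the remaining three. Path 5, endo, and path 6, exo, join C4 to C2, the carbon with fluorine, and C3 to C9. Here C4-C2 at the transition state of path 5, 2.15 Å, is shorter than C3-C9, 2.26 Å, and C4-C2 at the transition state of path 6, 2.14 Å, is shorter than C3-C9, 2.32 Å. Path 8 is the exo partner of path 7, with lengths of 2.08 Å for C4-C9 and 2.42 Å for C3-C2 at the transition state of path 8. What do the eight saddle points have in common? In the calculation, the transition state is early in all eight paths.

Now the energies. For all of them, the level is ωB97M-V/def2-TZVP//B3LYP-D3(BJ)/def2-SVP in the gas phase and the energies are given in electronic energy, unless something else is named; a barrier is counted from the separated molecules. Path 7 has a barrier on path 7 of 16.1 kcal/mol in electronic energy above the separated molecules at ωB97M-V/def2-TZVP//B3LYP-D3(BJ)/def2-SVP in the gas phase. Path 3 comes to a barrier on path 3 of 14.3 kcal/mol in electronic energy above the separated molecules at ωB97M-V/def2-TZVP//B3LYP-D3(BJ)/def2-SVP in the gas phase. Its exo partner shows a barrier on path 4 of 17.6 kcal/mol in electronic energy above the separated molecules at ωB97M-V/def2-TZVP//B3LYP-D3(BJ)/def2-SVP in the gas phase. What does the change from endo to exo do in the turned-round pair? There, going from path 1 to path 2 raises the barrier in electronic energy above the separated molecules at ωB97M-V/def2-TZVP//B3LYP-D3(BJ)/def2-SVP in the gas phase by 3.6 kcal/mol, from 13.7 kcal/mol to 17.3 kcal/mol. On the fluorinated side, the barrier in electronic energy above the separated molecules at ωB97M-V/def2-TZVP//B3LYP-D3(BJ)/def2-SVP in the gas phase on path 5, 16.7 kcal/mol, and that on path 7, 16.1 kcal/mol, are about the same. At the top, the highest barriers in electronic energy above the separated molecules at ωB97M-V/def2-TZVP//B3LYP-D3(BJ)/def2-SVP in the gas phase in the series are about the same: 19.1 kcal/mol on path 6 and 18.7 kcal/mol on path 8. The whole set of eight spans a range of 5.4 kcal/mol between the lowest and the highest value of the barrier in electronic energy above the separated molecules at ωB97M-V/def2-TZVP//B3LYP-D3(BJ)/def2-SVP in the gas phase in the series.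

And the verdict? For the two endo paths on C8-C10, the barrier in electronic energy above the separated molecules at ωB97M-V/def2-TZVP//B3LYP-D3(BJ)/def2-SVP in the gas phase of path 3 and that of path 1 lie 0.6 kcal/mol apart, which counts as about the same. As computed, path 1 and path 3 lie too close to name a winner.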